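`C[C@H:4](c1ccc(Cl)cc1)[c:1]1[n:5][o:3][c:8](=O)[o:2]1`

The bonds to be made and broken, C4-N5 among the new and C4-C1, N5-O3 and C8-O2 among the lost, can be read from the labelled reaction: `C[C@H:4](c1ccc(Cl)cc1)[c:1]1[n:5][o:3][c:8](=O)[o:2]1>>C[C@H:4](c1ccc(Cl)cc1)[N:5]=[C:1]=[O:2].O=[C:8]=[O:3]`.

As drawn, from left to right, this step is a loss of carbon dioxide from a dioxazolone to an isocyanate (the Lossen type).

What stands on the left? One molecule, built around a five-membered ring. From C1 the ring runs through N5, O3 and C8 to O2 and back to C1. Outside the ring, C8 bears a carbonyl oxygen.

What sits at the carbon outside the ring? C4 is bonded to C1 and is a stereocentre, with a methyl group, a hydrogen and a para-chlorophenyl group as its other three substituents.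

What stands on the right? Two molecules. The isocyanate is the chain of C4, N5, C1 and O2, and the carbon dioxide consists of C8, O3 and the former carbonyl oxygen.

Which bonds are gone? Three break. C4-C1 ties the stereocentre to the ring, and N5-O3 and C8-O2 are both ring bonds, so the ring comes apart into two fragments: N5, C1 and O2 in one, O3 and C8 in the other.

Which bond is new? One forms, C4-N5, and the drawing puts N5 on C4 in the position that C1 held, with the same handedness at the stereocentre.

Which bonds of the fragments change in kind? C1-O2 rises to a double bond in the isocyanate, and O3-C8 rises to a double bond in the carbon dioxide.

In this class one molecule becomes two; the two reaction energies told here are taken between the separate, relaxed molecules of the two sides, as the product side's energy less the reactant side's; energies, geometries and harmonic frequencies alike come from B3LYP-D3(BJ)/def2-SVP, gas phase; free energies are for ideal gases at 298.15 K, each species at 1 atm.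

This step's reaction energy: -40.0 kcal/mol in electronic energy, -54.4 kcal/mol in free energy; the correction is -14.4 kcal/mol.

The entropy term alone comes to -13.1 kcal/mol: two molecules move and turn freely where one did, and what was vibration is now free motion; the remaining -1.3 kcal/mol of the correction comes from zero-point energy and thermal enthalpy.

Over 8,144 computed steps of every class in which one molecule becomes two (up to 24 non-hydrogen atoms), -15.1 kcal/mol is the median correction, and from -17.1 kcal/mol to -13.3 kcal/mol lie four in five; for a similar step of a class not counted here: take 15.1 kcal/mol off its electronic reaction energy; margin 2.0 kcal/mol. The margin is too narrow for some kinds of splitting, though, which take off about 18 kcal/mol.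

For the 256 steps counted in this class alone the correction has a median of -14.1 kcal/mol and spans -14.6 kcal/mol to -13.7 kcal/mol in four cases of five; this step's own correction lies inside that range.

With the class known, take 14.1 kcal/mol off a further step's electronic reaction energy to get the one in free energy, with a margin of 0.5 kcal/mol (how far that range reaches from its median); neither margin says how accurate a reaction energy is at this level: each measures the spread of the correction.

This step by the coarser rule: -55.1 kcal/mol, against -54.4 kcal/mol from the calculation, a gap of 0.7 kcal/mol, inside that rule's margin of 2.0 kcal/mol.

By the class's rule the estimate is -40.0 kcal/mol less 14.1 kcal/mol, or -54.1 kcal/mol: a gap of 0.3 kcal/mol to the computed -54.4 kcal/mol, inside that rule's margin of 0.5 kcal/mol; on this step the class's rule is the closer of the two.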